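`ClC(Cl)(Cl)[C:8](=[NH:7])[O:5][CH2:1]/[CH:3]=[CH:9]/C1OCCO1`

Look first at what sits around the reacting atoms. C8 carries a trichloromethyl group, and it is bonded to both the imine nitrogen N7 and the oxygen O5. O5 leads to C1, a methylene carbon, and C3 links C1 to C9. C9 carries a dioxolane ring, so that ring stands right on the carbon that N7 will reach. Here is the step as drawn, and I want you to keep the labels in view: `ClC(Cl)(Cl)[C:8](=[NH:7])[O:5][CH2:1]/[CH:3]=[CH:9]/C1OCCO1>>ClC(Cl)(Cl)[C:8]([NH:7][C@H:9](C1OCCO1)[CH:3]=[CH2:1])=[O:5]`.

Which bonds change? Put the two sides next to each other and you can read it off: N7-C9 forms and O5-C1 breaks. In the drawing, C8-O5 rises to a double bond and N7-C8 drops to a single bond. C1-C3 rises to a double bond and C3-C9 drops to a single bond.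

As drawn, from left to right, this step is a [3,3]-sigmatropic rearrangement of an allylic imidate to an amide (the Overman type).

What would you expect from the structures alone? The forecaster reasoned that a carbonyl and an amide would replace an imine and an ester-like oxygen linkage, so the step should be exothermic. The forecaster concluded that such a step would have an early transition state. The forecaster judged the carbon-oxygen bond to be the weaker and more polarized partner, so O5-C1 should change before N7-C9. The forecaster expected one continuous stage with no intermediate. The forecaster inferred its value for the barrier from the heating that such a shift would need.

Now let us turn to the calculation. Energies are given in electronic energy at B3LYP-D3(BJ)/def2-SVP in the gas phase and a barrier is counted from the minimum at the reactant end of the path, unless something else is named. Bond orders are Wiberg bond orders in the IAO basis.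

Where does the transition state lie? The transition state is reached at 41% of the stretch of the path in which the bonds change. Keep your eye on N7-C9 and O5-C1 at that point. 41% into the stretch of the path in which the bonds change, the electronic energy at B3LYP-D3(BJ)/def2-SVP in the gas phase stands at 27.0 kcal/mol above the minimum at the reactant end of the path; N7-C9 is 2.22 Å long (bond order 0.28), O5-C1 is 1.97 Å long (0.38).

How high is the barrier? The calculation gives a barrier of 33.5 kcal/mol in electronic energy above the minimum at the reactant end of the path at ωB97M-V/def2-TZVP//B3LYP-D3(BJ)/def2-SVP in the gas phase. The path itself has a barrier of 27.0 kcal/mol in electronic energy above the minimum at the reactant end of the path at B3LYP-D3(BJ)/def2-SVP in the gas phase. The blind forecast of 29.0 kcal/mol for the barrier in electronic energy above the minimum at the reactant end of the path at B3LYP-D3(BJ)/def2-SVP in the gas phase lies 2.0 kcal/mol over the calculated value and counts as a hit.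

Next, take the balance of the two bonds at this saddle point. The blind forecast that the transition state would be early does not hold: at the transition state the two forming and breaking bonds stand, on average, at 43% of their change in bond order; under 40% counts as early and over 60% as late, so it is central; the per cent of the stretch measures something else, the place on the way.

Do the bonds change together or one after the other? The blind forecast that O5-C1 would change before N7-C9 along the path has the numbers leaning its way: they put O5-C1 ahead, though not by enough on every measure for a firm call.

The forecast that the path would run in one stage holds: the path has a single stage.

Now look again at N7-C9 and O5-C1. 74% into the stretch of the path in which the bonds change, the electronic energy at B3LYP-D3(BJ)/def2-SVP in the gas phase stands at 16.7 kcal/mol above the minimum at the reactant end of the path; N7-C9 is 1.86 Å long (bond order 0.67), O5-C1 is 2.28 Å long (0.10). At 74% of that stretch the path is not yet at its end: the energy there lies 36.2 kcal/mol above the minimum at the product end of the path. The calculation finds a reaction energy that comes to -19.5 kcal/mol in electronic energy between the minima at the two ends of the path at B3LYP-D3(BJ)/def2-SVP in the gas phase.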